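I start with the ring of five atoms in which the bonds change, and I write the reaction out: `C[C:5](C)=[S+:6][O-:8].COC(OC)[C:1]#[CH:2]>>COC(OC)[C:1]1=[CH:2][O:8][S:6][C:5]1(C)C`. As drawn, from left to right, this step is a 1,3-dipolar cycloaddition of a sulfine (a thiocarbonyl oxide) to an alkyne. Now I read the partners. C5 carries two methyl groups and is double-bonded to S6. S6 carries O8, and the drawing puts a formal plus charge on S6 and a formal minus charge on O8. C1 and C2 share the triple bond. C1 carries a carbon with two methoxy groups, and C2 carries a hydrogen. Two bonds form: C5-C1 and O8-C2. C5-S6 drops to a single bond. C1-C2 ends as a double bond in the drawn product, and the formal charges are gone there.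

That settles the structures. Now the open questions. How high is the barrier? Which kind of energy do I quote it in? From which starting point do I count it? I fix a convention before I touch any energy. The level is ωB97M-V/def2-TZVP//B3LYP-D3(BJ)/def2-SVP in the gas phase and the energies are given in electronic energy, unless something else is named; a barrier is counted from the separated molecules.

I begin with the bare energy of the saddle point, and the calculation gives a 21.9 kcal/mol barrier in electronic energy above the separated molecules at ωB97M-V/def2-TZVP//B3LYP-D3(BJ)/def2-SVP in the gas phase. With zero-point energy I get a 23.2 kcal/mol barrier in electronic energy with zero-point energy above the separated molecules at ωB97M-V/def2-TZVP//B3LYP-D3(BJ)/def2-SVP in the gas phase. The next kind is enthalpy, where I have a 22.5 kcal/mol barrier in enthalpy above the separated molecules at ωB97M-V/def2-TZVP//B3LYP-D3(BJ)/def2-SVP in the gas phase.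

The free energy of activation is the difference in Gibbs energy between the saddle point and the starting state, made up of the enthalpy of activation minus the temperature times the entropy of activation. With harmonic modes I find a 36.7 kcal/mol barrier in free energy (harmonic, 1 atm) above the separated molecules at ωB97M-V/def2-TZVP//B3LYP-D3(BJ)/def2-SVP in the gas phase. Treating the low modes differently, I reach a 37.3 kcal/mol barrier in free energy (low modes after Grimme, 1 atm) above the separated molecules at ωB97M-V/def2-TZVP//B3LYP-D3(BJ)/def2-SVP in the gas phase. The standard state is my final switch. For the harmonic modes, that switch leaves me with a 34.8 kcal/mol barrier in free energy (harmonic, 1 M) above the separated molecules at ωB97M-V/def2-TZVP//B3LYP-D3(BJ)/def2-SVP in the gas phase. For the Grimme treatment, I arrive at a 35.4 kcal/mol barrier in free energy (low modes after Grimme, 1 M) above the separated molecules at ωB97M-V/def2-TZVP//B3LYP-D3(BJ)/def2-SVP in the gas phase.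

Now the zero. The two partners can also form a complex, and that minimum at the reactant end of the path is a starting point of its own. Counting from it, I write down a 29.0 kcal/mol barrier in electronic energy above the complex of the two partners at ωB97M-V/def2-TZVP//B3LYP-D3(BJ)/def2-SVP in the gas phase. The same complex, taken in free energy, gives me a 31.0 kcal/mol barrier in free energy (low modes after Grimme, 1 M) above the complex of the two partners at ωB97M-V/def2-TZVP//B3LYP-D3(BJ)/def2-SVP in the gas phase.

How far apart do the two zeros lie at the level of the geometries? I take that comparison by itself. Counted from the complex of the two partners the barrier in electronic energy at B3LYP-D3(BJ)/def2-SVP in the gas phase is 10.6 kcal/mol higher than counted from the separated molecules. The depth of the complex is no sharp number here: in a double-zeta basis close partners borrow each other's basis functions, and that lowers both the complex and the transition state by a few kcal/mol against the separated molecules.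

Where does the step lead? The path has a -52.0 kcal/mol reaction energy in electronic energy between the minima at the two ends of the path at B3LYP-D3(BJ)/def2-SVP in the gas phase. The path shows a -42.7 kcal/mol reaction energy in electronic energy between the minima at the two ends of the path at ωB97M-V/def2-TZVP//B3LYP-D3(BJ)/def2-SVP in the gas phase.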